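I start at the reactant end of the path, with one molecule: `C[S@@:7]([S:1][CH3:5])=[O:2]`. I read it atom by atom. S7 is the central sulfur. It carries a methyl group, a double bond to O2 and a single bond to S1. S1 has one further neighbour, C5. C5 is a methyl carbon, and one of its hydrogens is H5. So O2 and H5 are the two ends of a chain: O2, S7, S1, C5, H5.

Now the whole step. I write it down: `C[S@@:7]([S:1][CH3:5])=[O:2]>>[CH2:5]=[S:1].C[S:7][OH:2]`. As drawn, from left to right, this step is a syn elimination of a thiosulfinate over five centres, giving a thiocarbonyl compound and a sulfenic acid.

The right side has two species. `[CH2:5]=[S:1]` holds C5 and S1. `C[S:7][OH:2]` holds S7, O2 and H5, along with the methyl group on S7. I count what has to happen. H5-O2 forms. H5-C5 breaks. S1-S7 breaks. That makes two bonds that break and one that forms. C5-S1 rises to a double bond. S7-O2 drops to a single bond. At the transition state the reacting atoms form a ring of five atoms: H5, C5, S1, S7, O2.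

That is my map. Now I want energies and bond orders, and I fix what they mean. Unless something else is named, an energy here is an electronic energy at B3LYP-D3(BJ)/def2-SVP in the gas phase, and a barrier is counted from the minimum at the reactant end of the path. The bond orders are of Wiberg's kind, in the IAO basis. The path runs in one stage.

I take H5 between C5 and O2, and S1-S7 beside them. At 23% of the stretch of the path in which the bonds change the electronic energy at B3LYP-D3(BJ)/def2-SVP in the gas phase is 5.3 kcal/mol above the minimum at the reactant end of the path, with H5-O2 at 1.73 Å (bond order 0.10), H5-C5 at 1.12 Å (0.84), S1-S7 at 2.47 Å (0.63).

Next I want the saddle point. Where does the transition state lie? The transition state lies at 57% of the stretch of the path in which the bonds change. How high is it? The calculation has a barrier in electronic energy above the minimum at the reactant end of the path at B3LYP-D3(BJ)/def2-SVP in the gas phase that comes to 17.1 kcal/mol. Right beside that stands a barrier in electronic energy above the minimum at the reactant end of the path at ωB97M-V/def2-TZVP//B3LYP-D3(BJ)/def2-SVP in the gas phase that comes to 28.3 kcal/mol.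

Now the two bonds to H5. Do H5-C5 and H5-O2 change together or one after the other? Along the path H5-C5 and H5-O2 change together. How do these two stand at the transition state? H5-C5 and H5-O2 are about equally far along at the transition state. And S1-S7 against H5-O2 there? At the transition state, H5-O2 and S1-S7 are about equally far along. How far have the three forming and breaking bonds come at the transition state? The three forming and breaking bonds have made 59% of their change in bond order at the transition state, on average: by that measure (under 40% early, over 60% late) it is central; where it lies on the way, in per cent of the stretch, is another measure.

I go on along the path and look at H5, C5, O2 and S1-S7 again. At 75% of the stretch of the path in which the bonds change the electronic energy at B3LYP-D3(BJ)/def2-SVP in the gas phase is 14.7 kcal/mol above the minimum at the reactant end of the path, with H5-O2 at 1.03 Å (bond order 0.71), H5-C5 at 1.71 Å (0.16), S1-S7 at 2.65 Å (0.28). At 75% of that stretch the path is not yet at its end: the energy there lies 2.3 kcal/mol above the minimum at the product end of the path. The calculation gives a reaction energy of 12.4 kcal/mol in electronic energy between the minima at the two ends of the path at B3LYP-D3(BJ)/def2-SVP in the gas phase. The def2-SVP basis is too small for the bonds of oxidised sulfur. With the geometries unchanged, a better level, ωB97M-V/def2-TZVP, gives this step a reaction energy of +22.7 kcal/mol.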